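`ClC=[C:3]=[O:8].O=[C:1]=[CH:2]Br`

In the two molecules as drawn, one halogen stands directly on a reacting atom and the other stands one atom away from a reacting atom. Bromine sits on C2, the terminal carbon of bromoketene, `O=[C:1]=[CH:2]Br`. C2 also carries a single hydrogen and is doubly bonded to C1, and C1 carries a doubly bonded oxygen that has no label. Chlorine sits on the unlabelled terminal carbon of chloroketene, `ClC=[C:3]=[O:8]`. That carbon also carries a single hydrogen and is doubly bonded to C3, and C3 is doubly bonded to O8. The reacting atoms of bromoketene are thus its two carbons, whereas those of chloroketene are its central carbon and its oxygen, with the chlorine-bearing carbon outside them.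

Two bonds form in this step: C2-C3 joins the terminal carbon of bromoketene to the central carbon of chloroketene, and C1-O8 joins the central carbon of bromoketene to the oxygen of chloroketene. In the same step, C2-C1 drops to a single bond and C3-O8 drops to a single bond.

The product, `O=[C:1]1[O:8]/[C:3](=C/Cl)[C@@H:2]1Br`, contains a four-membered ring made of one oxygen and three carbons. Its ring runs from C1 to O8, on to C3, on to C2 and back to C1. C1 keeps its unlabelled oxygen as a carbonyl group outside the ring. Bromine and the hydrogen stay on C2, which is a ring carbon between C1 and C3 and is drawn with a defined configuration. Chlorine stays on its original carbon, which lies outside the ring, keeps its hydrogen and is doubly bonded to C3; the geometry of this double bond is also defined in the drawing.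

For this reaction's class there is a card, counted over 47 reactions that we computed ourselves; as drawn, each is a [2+2] cycloaddition of two ketenes to a 4-alkylidene beta-lactone (the diketene type), and each has a path that joins its two ends; all of them pair two ketenes with at most one group each, and have a halogen as their varied group. The level is ωB97M-V/def2-TZVP//B3LYP-D3(BJ)/def2-SVP in the gas phase, the energies are electronic, and a barrier counts from the separated molecules. On the card the middle eight tenths of the barriers run from 9.3 kcal/mol to 18.6 kcal/mol, around a median of 13.7 kcal/mol. With each member left out in turn, the median of the others misses its barrier by 2.9 kcal/mol on the mean and comes within two kcal/mol for 40% of them. Made without this reaction, the estimate is 13.6 kcal/mol. Computed for this reaction itself, the barrier is 16.5 kcal/mol. This barrier lies inside the span in which eight of ten of the card's barriers lie. The estimate is 2.9 kcal/mol too low; this miss is about as large as the card's mean error, 2.9 kcal/mol. At the saddle point, C2-C3 measures 1.64 Å to 1.92 Å in eight of ten of the card's reactions, 1.78 Å by the card's estimate and 1.89 Å in the calculation; C1-O8 measures 2.35 Å to 2.60 Å in eight of ten of the card's reactions, 2.45 Å by the card's estimate and 2.37 Å in the calculation. As judged by how far its bonds have changed, the saddle point is early.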